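Notes on this step, as drawn: `O=[N+:5]([O-:2])C1=Cc2c(ccc(C#Cc3ccc(cc3)[O-])c2)O[C@@H]1C(F)(F)F.[CH3:6][Br:7]>>[O-]c1ccc(cc1)C#Cc1ccc2c(C=C([C@H](O2)C(F)(F)F)[N+:5]([O:2][CH3:6])=O)c1.[Br-:7]`.

On seeing the structures the forecaster thought that the nitro oxygen O2 would be a poor nucleophile toward the methyl carbon C6. The forecaster reasoned that the nitro nitrogen would hold the lone pairs of O2 tightly. It reasoned that the negative charge would sit mainly on the distant phenoxide oxygen. The forecaster argued that this oxygen could not push charge into the nitro group through conjugation, and that O2 would get only a small electrostatic boost from it. The forecaster expected a strongly uphill step, with nothing to stabilize the developing bromide or the cationic nitro center. An uphill step with a weak nucleophile should have a late transition state. The forecaster expected C6-Br7 to be much stretched there. It expected O2-C6 to be long but fairly advanced, since the methyl fragment would need support from the weak donor. The forecaster reasoned that the separation of charge would add to the barrier, and that the remote anion would offset part of that cost.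

Two bonds change as drawn: O2-C6 forms and C6-Br7 breaks. In the drawn product O2 carries the methyl group, and bromide stands alone.

As drawn, the step is a halide displacement at carbon by an anion.

Values are gas-phase electronic energy, measured from the complex of both partners, where nothing else is named. Both energies and geometries were taken from a neural network potential, OrbMol v2.

For this step the computation gives a 40.1 kcal/mol barrier; the blind forecast of 38.0 kcal/mol for the barrier ended up 2.1 kcal/mol too low. The path began from a single initial conformer.

Now the geometry and the bonds, where GFN2-xTB provided the Wiberg bond orders and the charges. On the bromide side, the reactant has C6-Br7 at 1.94 Å at the path's start. The saddle point has C6-Br7 of length 2.73 Å at the saddle, and the guess of 2.60 Å for C6-Br7 was 0.13 Å too short. Alongside stands a bond order of 0.13 for C6-Br7.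

Next, the charge on the two partners: the bromomethane has taken up charge at the saddle point, and the substrate has given up charge at the transition state.

Around the methyl carbon the computed structure shows an angle O2-C6-Br7 of 175° at the transition state. On the nitro group, the computed figure is a bond order of 1.09 for N5-O2 at the saddle.

That leaves the new bond. The product side has O2-C6 of length 1.50 Å in the path's last minimum. The computed saddle point carries a bond order of 0.71 for O2-C6 at the transition state. Its geometry has an O2-C6 distance of 1.69 Å in the transition structure. The forecast of 1.95 Å for O2-C6 came out 0.26 Å too long. The potential stands in for ωB97M-V in def2-TZVPD.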